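`N#CC/[CH:3]=[CH:1]/[CH:8]=[CH:2]/CCC[CH:7]=[CH2:9]`

How much does the barrier of this one ring closure depend on the level of theory?

Let us begin with the bonds. The bonds to be made are C2-C7 and C3-C9, as the labels in `N#CC/[CH:3]=[CH:1]/[CH:8]=[CH:2]/CCC[CH:7]=[CH2:9]>>N#CC[C@@H:3]1[CH2:9][C@H:7]2CCC[C@@H:2]2[CH:8]=[CH:1]1` show. The drawing has no bond that breaks outright. C2-C8 drops to a single bond, C1-C3 drops to a single bond, and C7-C9 drops to a single bond. C8-C1 rises to a double bond.

Now read the left side of the drawing. C3, C1, C8 and C2 form a chain of four carbons with two double bonds, and the cyanomethyl group hangs on C3. Three methylene groups tie C2 to C7, and the tail ends in the double bond C7-C9. The product carries a six-membered ring fused to a five-membered ring, and the cyano group is still in place.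

The step drawn here, read from left to right, is an intramolecular Diels-Alder reaction.

The saddle point and the minima on both sides were optimised at B3LYP-D3(BJ)/def2-SVP, and the saddle point has a trans ring fusion. The other two levels, PBE0-D3(BJ)/def2-SVP and ωB97M-V/def2-TZVP, are single points on those geometries. So your question comes in three parts. What does each of these two levels do to the barrier? How high is the barrier at each level? And what is the reaction energy at each?

What follows is electronic energy at B3LYP-D3(BJ)/def2-SVP in the gas phase, with each barrier counted from the reactant at its lowest located minimum, wherever nothing else is named.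

Start with the change of functional on the same basis set. Set against B3LYP-D3(BJ)/def2-SVP, PBE0-D3(BJ)/def2-SVP//B3LYP-D3(BJ)/def2-SVP lowers the barrier, counted from the reactant at its lowest located minimum, by 2.4 kcal/mol; both barriers are in electronic energy in the gas phase.

Next comes the level with a different functional and a different basis set. Set against B3LYP-D3(BJ)/def2-SVP, ωB97M-V/def2-TZVP//B3LYP-D3(BJ)/def2-SVP raises the barrier, counted from the reactant at its lowest located minimum, by 4.5 kcal/mol; both barriers are in electronic energy in the gas phase.

Now for the barriers themselves, with the geometry's own level at the head and the other two in the same order as before. Keeping the structures of the saddle point and of the minima on both sides as B3LYP-D3(BJ)/def2-SVP gave them, the barrier in electronic energy above the reactant at its lowest located minimum in the gas phase is 23.6 kcal/mol at B3LYP-D3(BJ)/def2-SVP, 21.2 kcal/mol at PBE0-D3(BJ)/def2-SVP and 28.1 kcal/mol at ωB97M-V/def2-TZVP.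

That leaves the whole step, from the open chain to the two fused rings. The calculation gives a reaction energy of -31.0 kcal/mol in electronic energy between the reactant and the product, each at its lowest located minimum at B3LYP-D3(BJ)/def2-SVP in the gas phase. Beside it stands a reaction energy of -41.5 kcal/mol in electronic energy between the reactant and the product, each at its lowest located minimum at PBE0-D3(BJ)/def2-SVP//B3LYP-D3(BJ)/def2-SVP in the gas phase. The third value is a reaction energy of -35.0 kcal/mol in electronic energy between the reactant and the product, each at its lowest located minimum at ωB97M-V/def2-TZVP//B3LYP-D3(BJ)/def2-SVP in the gas phase.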